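In `CNC(=O)/[CH:4]=[CH:9]/[CH2:6][O:8][C:7]#[N:1]>>CNC(=O)[C@@H:4]([CH:9]=[CH2:6])[N:1]=[C:7]=[O:8]` the bond N1-C4 has to form and the bond O8-C6 has to break. The step drawn here, read from left to right, is a [3,3]-sigmatropic rearrangement of an allylic cyanate or thiocyanate to an isocyanate or isothiocyanate. The reactant `CNC(=O)/[CH:4]=[CH:9]/[CH2:6][O:8][C:7]#[N:1]` is an open chain. C4 and C9 are joined by a trans double bond, and each of them carries one hydrogen. C4 also bears the carbonyl carbon of a methylamide group, whose nitrogen carries one methyl group and one hydrogen; none of the bonds of this group is among those that change. C9 is bonded to the methylene carbon C6, and C6 bears O8. O8 links C6 to C7, the carbon of the cyano group, and C7 is triply bonded to the terminal nitrogen N1. One bond forms and one breaks. N1-C4 is the new bond, joining the terminal nitrogen to the alkene carbon that carries the amide, and O8-C6 breaks, parting the oxygen from the methylene carbon. Four bonds change their order. C7-O8 rises to a double bond, C6-C9 rises to a double bond, C9-C4 drops to a single bond, and the triple bond N1-C7 becomes a double bond. At the saddle point the reacting atoms form a ring of six atoms, taken in the order N1, C7, O8, C6, C9 and C4, and the amide carbonyl group is s-cis to the reacting C9-C4 double bond. The product `[CH2:6]=[CH:9][C@@H:4]([N:1]=[C:7]=[O:8])C(=O)NC` has an isocyanate group on C4, which is now a stereocentre bearing N1, the amide carbonyl carbon, C9 and one hydrogen, while C9 and C6 make up a terminal vinyl group. Geometries from B3LYP-D3(BJ)/def2-SVP; on them electronic energies in the gas phase, barriers from the reactant at its lowest located minimum. Between B3LYP/def2-SVP and B3LYP-D3(BJ)/def2-SVP this step's barrier moves by -3.3 kcal/mol: from 15.3 kcal/mol to 12.0 kcal/mol. The class's own record, 165 steps computed alike: a median move of -1.8 kcal/mol, eight of ten from -2.7 kcal/mol to -0.8 kcal/mol: this step lies under the lower end of that span. For a next step of this class computed alike: add the class's median to the barrier at B3LYP/def2-SVP and allow for 1.0 kcal/mol: in eight of ten or more of these steps the sum lay that near the barrier at B3LYP-D3(BJ)/def2-SVP. For this step the sum did not come within the allowance: 13.5 kcal/mol, 1.5 kcal/mol from its barrier at B3LYP-D3(BJ)/def2-SVP; with nothing added the two barriers lie 3.3 kcal/mol apart; this step is one of the 165 steps counted.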